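Here is today's step, class, exactly as drawn: `[O-:6][c:3]1cc2O[C@@H]([C@H](c2cc1CCC)C)c1ccc(c(c1)OC)OC.[Br:8][CH2:1]c1ccc(F)cc1>>c1cc(ccc1F)[CH2:1][O:6][c:3]1cc2O[C@@H]([C@H](c2cc1CCC)C)c1ccc(OC)c(OC)c1.[Br-:8]`. Start with the neighbours of each reacting atom. O6 carries the formal negative charge and is bonded to C3, a carbon of a benzene ring. One ring neighbour of C3 bears the propyl group, and the other bears a hydrogen. The rest of the substrate is a five-membered oxygen ring fused to that benzene ring, carrying a dimethoxyphenyl group and a methyl group. Now look at the other partner. C1 is a methylene carbon with two hydrogens, bonded to Br8 and to a second benzene ring, which has fluorine on the carbon opposite.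

What has to change? O6-C1 forms and C1-Br8 breaks, and both bonds sit on the one carbon C1. Br8 ends up as a bromide ion. In kind, the step is a halide displacement at carbon by an aryloxide.

Four questions are open for you. How long are the two reacting bonds at the saddle point? How far has each one changed there? Does charge shift between the partners? How high is the barrier?

Your yardsticks are the intact bonds, with a C1-Br8 distance of 1.99 Å at the start of the path and an O6-C1 distance of 1.43 Å in the path's last minimum. And at the saddle point? The calculation places O6-C1 at 2.09 Å and C1-Br8 at 2.43 Å at the saddle, with an angle O6-C1-Br8 of 166° at the transition state.

How far has each bond changed? To put a number on that, note that GFN2-xTB provided charges and Wiberg bond orders. The two reacting bonds come out with an O6-C1 bond order of 0.28 at the transition state and a C1-Br8 bond order of 0.48. The drawing shows C3-O6 as a single bond on both sides. What does the calculation make of it? Here you find a C3-O6 bond order of 1.31.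

Which partner gives electrons? Remember where the formal negative charge stands in the drawing. The substrate has given up charge at the saddle point, and the fluorobenzyl bromide has taken up charge at the saddle point.

That leaves the height of the saddle point. Coordinates and energies were produced by OrbMol v2 (a neural network potential). Here barriers count from the complex of the two partners, as gas-phase electronic energy, unless said otherwise. The step comes out with a 10.8 kcal/mol barrier. The path was traced from a single initial conformer. The potential imitates ωB97M-V/def2-TZVPD.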